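Here is the ethyl member as drawn: `CC[c:8]1o[cH:1][cH:9][cH:6]1.FC(F)[CH:7]=[O:3]>>CC[C@:8]12O[C@H:1]([CH:9]=[CH:6]1)[O:3][C@H:7]2C(F)F`. What sits on the reacting atoms? In the furan `CC[c:8]1[cH:6][cH:9][cH:1]o1`, C8 and C1 are the two ring carbons beside the ring oxygen; C8 bears the ethyl group and C1 bears a hydrogen. In the aldehyde `[O:3]=[CH:7]C(F)F`, C7 bears the difluoromethyl group and O3 is the carbonyl oxygen. Two bonds form, C8-C7 and C1-O3, and you can follow them to the product `CC[C@:8]12[CH:6]=[CH:9][C@H:1]([O:3][C@H:7]1C(F)F)O2`, where the ring oxygen bridges C8 and C1. C6-C9 gains double-bond character there, while C8-C6, C9-C1 and C7-O3 each drop to a single bond. At the transition state the reacting atoms form a ring of six atoms, and both members take the exo path.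

Now the partner: the phenyl member pairs the same aldehyde with `c1ccc(-[c:8]2[cH:6][cH:9][cH:1]o2)cc1`, which has a phenyl group on C8. So what has changed? One group, on an atom that gains a bond.

What would you expect from the structures alone? The forecaster reasoned that the fluorinated aldehyde would draw electron density out of the furan. It thought the ethyl group would feed density into C8 and steady the positive character developing there. The forecaster expected phenyl to help through conjugation too, but it reasoned that the ring would twist at C8 and lose much of that help. The forecaster concluded that the ethyl member would have the lower barrier, and it guessed a size for the gap.

Unless something else is named, barriers are counted from the separated molecules and given in electronic energy, in the gas phase, at ωB97M-V/def2-TZVP//B3LYP-D3(BJ)/def2-SVP. The blind forecast that the ethyl member would have the lower barrier holds: the barrier in electronic energy above the separated molecules at ωB97M-V/def2-TZVP//B3LYP-D3(BJ)/def2-SVP in the gas phase for the phenyl member, 20.1 kcal/mol, is higher than that for the ethyl member, 18.6 kcal/mol. On the size of the gap, the blind forecast of 2.0 kcal/mol for the gap by which the ethyl member would lie below the other, both barriers taken in electronic energy above the separated molecules at ωB97M-V/def2-TZVP//B3LYP-D3(BJ)/def2-SVP in the gas phase, came out 0.5 kcal/mol too large, which counts as a hit.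

What does the swap on C8 do to the barrier in the calculation? The barrier in electronic energy above the separated molecules at ωB97M-V/def2-TZVP//B3LYP-D3(BJ)/def2-SVP in the gas phase of the phenyl member lies 1.5 kcal/mol above that of the ethyl member.

Now open up each transition state. Charges are IAO charges and bond orders are Wiberg bond orders in the IAO basis, at B3LYP-D3(BJ)/def2-SVP. Which bond do you ask about at the changed atom? C8-C7, the bond that forms there. The two members are about the same in the share of its change in bond order that C8-C7 has made, the charge on C8, the charge on C1, the charge on C7 and the charge on O3, all at the transition state.

And the other new bond, C1-O3, at the ring carbon that bears a hydrogen? The share of its change in bond order that C1-O3 has made at the transition state of the ethyl member, 40%, is smaller than that at the transition state of the phenyl member, 46%.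

Where does each saddle point lie along its path? The transition state is central in both members.

Where does the step end? The reaction energy in electronic energy between the separate, relaxed molecules of the two sides at ωB97M-V/def2-TZVP//B3LYP-D3(BJ)/def2-SVP in the gas phase for the phenyl member, -2.2 kcal/mol, is higher than that for the ethyl member, -5.5 kcal/mol.

Finally, set a second pair of barriers beside the first: the barrier in electronic energy above the separated molecules at B3LYP-D3(BJ)/def2-SVP in the gas phase for the ethyl member, 16.1 kcal/mol, is lower than that for the phenyl member, 19.3 kcal/mol.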